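`N#C[C:9]#[N+:8][O-:3].COC(=O)[CH:5]=[C:7](C)C>>COC(=O)[C@@H:5]1[C:9](C#N)=[N:8][O:3][C:7]1(C)C`

`N#C[C:9]#[N+:8][O-:3].CC(=O)O[CH:5]=[C:7](C)C>>CC(=O)O[C@H:5]1[C:9](C#N)=[N:8][O:3][C:7]1(C)C`

The pair shown is made of two reactions of a single class: from left to right as drawn, a 1,3-dipolar cycloaddition of a nitrile oxide to an alkene each time.

The methoxycarbonyl member and the acetoxy member have the same nitrile oxide on the left-hand side. Its chain runs from a cyano group through C9 and N8 to O3, with C9 triple-bonded to N8, a formal positive charge on N8 and a formal negative charge on O3. Its partner on the left-hand side of each reaction is an alkene with the double bond C5-C7, and C7 carries two methyl groups. On the right-hand side of each reaction stands one molecule with a ring of five atoms: C5, C9, N8, O3 and C7. Two bonds are new there, C9-C5 and O3-C7, in both reactions. C5-C7 drops to a single bond. C9-N8 is a double bond on the right-hand side, and the formal charges on N8 and O3 are gone. The one group that is changed stands on C5, an atom whose bonds change. In the methoxycarbonyl member C5 carries a methoxycarbonyl group, attached through its carbonyl carbon; in the acetoxy member C5 carries an acetoxy group, attached through its ester oxygen. On the right-hand side each group is still on C5, a ring atom bonded to C9 and C7.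

One definition serves both members: right-hand side less left-hand side, taken between the separate, relaxed molecules of the two sides; reaction energies are ranked with their signs, the more negative being the lower, and not ranked at 1.0 kcal/mol or less apart; the four numbers rest on the structures optimised at B3LYP-D3(BJ)/def2-SVP, on which the harmonic frequencies are computed at the same level; the level B3LYP-D3(BJ)/def2-SVP and the gas phase are common to the four reaction energies; in the free energies the temperature is 298.15 K and each molecule is an ideal gas at 1 atm; both reactions join two molecules into one; the entropy lost with the free motion of two molecules enters only the free energy, with a plus sign.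

In electronic energy, -40.4 kcal/mol is computed as the reaction energy of the methoxycarbonyl member, -43.7 kcal/mol as that of the acetoxy member: the acetoxy member is lower in reaction energy by 3.3 kcal/mol.

The reaction energies in free energy are -25.1 kcal/mol (the methoxycarbonyl member) and -27.9 kcal/mol (the acetoxy member); the two differ by 2.8 kcal/mol, with the acetoxy member the lower.

On paper, the acetoxy member's reaction forwards and the methoxycarbonyl member's backwards add up to an exchange, whose energy is the acetoxy member's reaction energy less the methoxycarbonyl member's.

The methoxycarbonyl member's reaction energy shifts by +15.3 kcal/mol between electronic energy and free energy; the acetoxy member's shifts by +15.8 kcal/mol; the difference was -3.3 kcal/mol and becomes -2.8 kcal/mol: a change of 0.5 kcal/mol.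

From 961 reactions of this class 865 pairs were formed and counted: signs aside, the median is 17.2 kcal/mol for a reaction energy's shift and 0.5 kcal/mol for a difference's change, and 1.0 kcal/mol bounds the change in eight pairs out of ten; a lower member is named in electronic energy in 624 pairs; in free energy that member stays lower in 553, gives way in none, and the call is too close in 71; this pair is part of that count.

For a pair of the class that was not counted, estimate the difference in free energy by the one in electronic energy; eight times out of ten the two lie within 1.0 kcal/mol; in 553 of the 624 ranked pairs the lower member stays the same; the 0.5 kcal/mol of a difference compares with 17.2 kcal/mol for a reaction energy on its own: at least double; the 1.0 kcal/mol reflects how the differences scatter, not how accurate the harmonic treatment is.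

Carried over unchanged, this pair's difference would be off by 0.5 kcal/mol, within the 1.0 kcal/mol allowed; the acetoxy member stays the lower member, in electronic energy and in free energy.

How often such an estimate holds was counted on some computed cases of the class; for further cases it may hold less often.

On the same geometries the more reliable ωB97M-V/def2-TZVP gives electronic reaction energies of -51.5 kcal/mol for the methoxycarbonyl member and -55.0 kcal/mol for the acetoxy member.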